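In `COc1ccc([CH:7]=[N+:5]=[N-:9])cc1.c1cc([C:8]#[CH:4])co1>>COc1ccc([C@H:7]2[N:5]=[N:9][CH:4]=[C:8]2c2ccoc2)cc1`, two bonds have to be made, C7-C8 and N9-C4. What has to be broken? As drawn, nothing is cut outright: C7-N5 drops to a single bond, and C8-C4 drops to a double bond. As drawn, from left to right, this step is a 1,3-dipolar cycloaddition of a diazo compound to an alkyne. At the saddle point the reacting atoms form a ring of five atoms.

Where does that saddle point come from? The saddle point and the minima on both sides were optimised at B3LYP-D3(BJ)/def2-SVP, and every other level in this text is a single point on those geometries. Is one figure enough to quote for this step, or does the figure depend on the level named beside it? Each level has to face the same three questions: what barrier, what reaction energy, and how far from the starting figure.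

Before any energy, a word on the terms: what follows is electronic energy at B3LYP-D3(BJ)/def2-SVP in the gas phase, with each barrier counted from the separated molecules, wherever nothing else is named. The starting figure belongs to the geometry's own level, where the optimised structures yield a barrier that comes to 11.7 kcal/mol above the separated molecules, in electronic energy at B3LYP-D3(BJ)/def2-SVP in the gas phase. What separates the two ends of the path? The calculation gives a -52.3 kcal/mol reaction energy between the separate, relaxed molecules of the two sides, in electronic energy at B3LYP-D3(BJ)/def2-SVP in the gas phase.

What happens when the basis set stays and the functional changes? A single point on those structures brings a barrier that comes to 11.0 kcal/mol above the separated molecules, in electronic energy at PBE0-D3(BJ)/def2-SVP//B3LYP-D3(BJ)/def2-SVP in the gas phase. Beside it stands a -60.8 kcal/mol reaction energy between the separate, relaxed molecules of the two sides, in electronic energy at PBE0-D3(BJ)/def2-SVP//B3LYP-D3(BJ)/def2-SVP in the gas phase. And the distance from the starting figure? Set against B3LYP-D3(BJ)/def2-SVP, PBE0-D3(BJ)/def2-SVP//B3LYP-D3(BJ)/def2-SVP moves the barrier, counted from the separated molecules, by 0.7 kcal/mol: the two values count as about the same; both barriers are in electronic energy in the gas phase.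

The next level changes functional and basis set in one move, so the questions start again. Its single point carries a barrier that comes to 15.0 kcal/mol above the separated molecules, in electronic energy at M06-2X/6-311+G(d,p)//B3LYP-D3(BJ)/def2-SVP in the gas phase. With it comes a -53.0 kcal/mol reaction energy between the separate, relaxed molecules of the two sides, in electronic energy at M06-2X/6-311+G(d,p)//B3LYP-D3(BJ)/def2-SVP in the gas phase. How far apart are the two barriers? Set against B3LYP-D3(BJ)/def2-SVP, M06-2X/6-311+G(d,p)//B3LYP-D3(BJ)/def2-SVP raises the barrier, counted from the separated molecules, by 3.3 kcal/mol; both barriers are in electronic energy in the gas phase.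

One level remains, again with a functional and a basis set of its own. What barrier belongs to it? The single point there brings a barrier that comes to 17.6 kcal/mol above the separated molecules, in electronic energy at ωB97X-D/def2-TZVP//B3LYP-D3(BJ)/def2-SVP in the gas phase. What of the two ends of the path? This last calculation has a -54.2 kcal/mol reaction energy between the separate, relaxed molecules of the two sides, in electronic energy at ωB97X-D/def2-TZVP//B3LYP-D3(BJ)/def2-SVP in the gas phase. And the gap to the geometry's own level? Set against B3LYP-D3(BJ)/def2-SVP, ωB97X-D/def2-TZVP//B3LYP-D3(BJ)/def2-SVP raises the barrier, counted from the separated molecules, by 5.9 kcal/mol; both barriers are in electronic energy in the gas phase.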